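Start with what is drawn: `COC(=O)[N:8]=[N+:9]=[N-:4].CCC[C:6](C)=[CH2:1]>>CCC[C@:6]1(C)[N:8](C(=O)OC)[N:9]=[N:4][CH2:1]1`. N8 carries the methoxycarbonyl group and sits at one end of the three-nitrogen chain, with N4 bare at the other. On the alkene, C6 bears a methyl group and a propyl chain, while C1 is a methylene end. The step drawn here, read from left to right, is a 1,3-dipolar cycloaddition of an azide to an alkene. Two bonds have to form, N8-C6 and N4-C1, and C6-C1 and N8-N9 each drop to a single bond, so the five atoms N8, N9, N4, C1 and C6 end up in one ring.

What has to be known before anyone quotes "the barrier"? How high is the saddle point, counted from where, and by which method? What follows is electronic energy at ωB97M-V/def2-TZVP on geometries from B3LYP-D3(BJ)/def2-SVP in the gas phase, with each barrier counted from the separated molecules, wherever nothing else is named. On that convention the climb to the saddle point comes out as a 19.4 kcal/mol barrier in electronic energy above the separated molecules at ωB97M-V/def2-TZVP//B3LYP-D3(BJ)/def2-SVP in the gas phase.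

Is that the climb the two molecules actually make? Any barrier needs a starting point, and the separated molecules are one candidate. The minimum at the reactant end of the path, the complex of the two, is another. The same saddle point also carries a 23.2 kcal/mol barrier in electronic energy above the complex of the two partners at ωB97M-V/def2-TZVP//B3LYP-D3(BJ)/def2-SVP in the gas phase. How far apart do the two zeros lie with the method that produced the geometries? Counted from the complex of the two partners the barrier in electronic energy at B3LYP-D3(BJ)/def2-SVP in the gas phase is 6.2 kcal/mol higher than counted from the separated molecules. The depth of the complex is no sharp number here: in a double-zeta basis close partners borrow each other's basis functions, and that lowers both the complex and the transition state by a few kcal/mol against the separated molecules.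

With the zero named, the method itself needs checking. What happens to the number when the geometries stay frozen and only the energy is recomputed? On the geometries optimised at B3LYP-D3(BJ)/def2-SVP, the saddle point's and those of the minima on both sides, the barrier in electronic energy above the separated molecules in the gas phase comes to 11.9 kcal/mol at B3LYP-D3(BJ)/def2-SVP, 17.0 kcal/mol at B3LYP/6-31G(d), 12.5 kcal/mol at PBE0-D3(BJ)/def2-SVP, 21.1 kcal/mol at ωB97X-D/def2-TZVP and 19.4 kcal/mol at ωB97M-V/def2-TZVP. Each value can then be held against the geometry's own method. Going from B3LYP-D3(BJ)/def2-SVP to B3LYP/6-31G(d)//B3LYP-D3(BJ)/def2-SVP, in electronic energy in the gas phase, raises the barrier, counted from the separated molecules, by 5.1 kcal/mol. In the next comparison, going from B3LYP-D3(BJ)/def2-SVP to PBE0-D3(BJ)/def2-SVP//B3LYP-D3(BJ)/def2-SVP, in electronic energy in the gas phase, moves the barrier, counted from the separated molecules, by 0.6 kcal/mol: the two values count as about the same. For the third comparison, going from B3LYP-D3(BJ)/def2-SVP to ωB97X-D/def2-TZVP//B3LYP-D3(BJ)/def2-SVP, in electronic energy in the gas phase, raises the barrier, counted from the separated molecules, by 9.2 kcal/mol.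

One question is left: does a surrounding continuum move the barrier? The calculation tries two solvents, each under two models. For the first solvent, going from the gas phase to a conductor-like polarizable continuum model of acetonitrile at B3LYP-D3(BJ)/def2-SVP, in electronic energy, moves the barrier, counted from the separated molecules, by 0.9 kcal/mol: the two values count as about the same. Under its second model, going from the gas phase to the SMD (solvation model based on density) continuum model of acetonitrile at B3LYP-D3(BJ)/def2-SVP, in electronic energy, moves the barrier, counted from the separated molecules, by 0.4 kcal/mol: the two values count as about the same. For the other solvent, going from the gas phase to a conductor-like polarizable continuum model of toluene at B3LYP-D3(BJ)/def2-SVP, in electronic energy, moves the barrier, counted from the separated molecules, by 0.5 kcal/mol: the two values count as about the same. Under its second model, going from the gas phase to the SMD (solvation model based on density) continuum model of toluene at B3LYP-D3(BJ)/def2-SVP, in electronic energy, moves the barrier, counted from the separated molecules, by 0.8 kcal/mol: the two values count as about the same.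

Where does the step lead, once the ring has closed? The step has a reaction energy that comes to -28.1 kcal/mol in electronic energy between the minima at the two ends of the path at ωB97M-V/def2-TZVP//B3LYP-D3(BJ)/def2-SVP in the gas phase. The calculation reports a reaction energy that comes to -23.7 kcal/mol in electronic energy between the minima at the two ends of the path at B3LYP-D3(BJ)/def2-SVP in the gas phase.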